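I begin with the drawing and nothing else. The reactant is `CC/[CH:9]=[CH:3]/[O:6][CH2:1][CH:8]=[CH2:4]`. C9 carries an ethyl group and one hydrogen, and it is double-bonded to C3. C3 carries one hydrogen and is bonded to O6. The double bond between C9 and C3 is drawn trans, with the ethyl group and O6 on opposite sides. O6 is an ether oxygen, with C1 on its other side. C1 is a methylene carbon bonded to C8. C8 is double-bonded to C4, and C4 is a methylene end. The allyl half carries no substituent at all. So the chain runs C9, C3, O6, C1, C8, C4: six atoms, a double bond at each end, and O6-C1 in the middle.

What has to happen to that chain? I read the change bond by bond from `CC/[CH:9]=[CH:3]/[O:6][CH2:1][CH:8]=[CH2:4]>>CC[C@@H:9]([CH2:4][CH:8]=[CH2:1])[CH:3]=[O:6]`. C9-C4 forms. O6-C1 breaks. C3-O6 rises to a double bond, and C9-C3 drops to a single bond. C1-C8 rises to a double bond, and C8-C4 drops to a single bond. The product is `[CH2:1]=[CH:8][CH2:4][C@@H:9]([CH:3]=[O:6])CC`, an aldehyde with C3 as its carbonyl carbon. C9 is now a stereocentre, and it bears the ethyl group, the aldehyde group and the new allyl chain through C4.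

Where is the fork, then? I see none in the bonds. Both paths start from this reactant, make and break the same bonds and end in the same product. They differ by name. At the transition state the reacting atoms form a ring of six atoms, a chair on one path and a boat on the other. The drawing alone tells me nothing more about that ring, so I turn to what was forecast from the structures.

What should that shape do? The forecaster expected that the chair path would have the lower barrier. It reasoned that the two halves should be staggered in the chair. It thought that the forming bonds would be eclipsed in the boat and would cost energy. The forecaster judged that one ethyl group should leave that order unchanged. It argued that no ring tether would force a boat here. It expected a gap of the usual size for a lightly substituted open chain.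

Energies are given in electronic energy at ωB97M-V/def2-TZVP//B3LYP-D3(BJ)/def2-SVP in the gas phase, unless something else is named, and a barrier is counted from the reactant at its lowest located minimum. On the ordering of the two paths: the blind forecast that the chair path would have the lower barrier holds: the barrier in electronic energy above the reactant at its lowest located minimum at ωB97M-V/def2-TZVP//B3LYP-D3(BJ)/def2-SVP in the gas phase on the boat path, 37.4 kcal/mol, is higher than that on the chair path, 32.1 kcal/mol. The blind forecast of 5.0 kcal/mol for the gap by which the chair path would lie below the other, both barriers taken in electronic energy above the reactant at its lowest located minimum at ωB97M-V/def2-TZVP//B3LYP-D3(BJ)/def2-SVP in the gas phase, came out 0.3 kcal/mol too small, which counts as a hit.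

Now I walk each path up to its transition state. How far have the bonds come there? The charges are IAO charges and the bond orders are of Wiberg's kind, in the IAO basis, at B3LYP-D3(BJ)/def2-SVP. I watch two bonds, the one that breaks and the one that forms, O6-C1 and C9-C4. I take the chair. At the chair transition state, O6-C1 is further along than C9-C4. Then I take the boat. O6-C1 is further along than C9-C4 at the boat transition state. Where on the path do these two saddle points stand? The transition state is central in both paths.

I commit to the comparison now. The chair path is favoured over the boat path, of the paths computed. In numbers, the barrier in electronic energy above the reactant at its lowest located minimum at ωB97M-V/def2-TZVP//B3LYP-D3(BJ)/def2-SVP in the gas phase of the boat path lies 5.3 kcal/mol above that of the chair path.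

What sets the two transition states apart? I go back to the bond that breaks. The share of its change in bond order that O6-C1 has made at the chair transition state, 53%, is smaller than that at the boat transition state, 59%. Next I check the forming bond and the charges on the atoms at the ends of the two bonds. The two paths are about the same in the share of its change in bond order that C9-C4 has made, the charge on C9, the charge on O6, the charge on C1 and the charge on C4, all at the transition state. Then I look at where the two paths end. The reaction energy in electronic energy between the separate, relaxed molecules of the two sides at ωB97M-V/def2-TZVP//B3LYP-D3(BJ)/def2-SVP in the gas phase on the chair path, -17.7 kcal/mol, and that on the boat path, -17.7 kcal/mol, are about the same. One question remains, the barriers at the level behind the geometries. The barrier in electronic energy above the reactant at its lowest located minimum at B3LYP-D3(BJ)/def2-SVP in the gas phase on the boat path, 31.2 kcal/mol, is higher than that on the chair path, 27.3 kcal/mol.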